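Let us start with what all four paths share on this board. Every path begins from the same two molecules. One is the dipole `COC(=O)C[N+:5](=[CH2:3])[O-:9]`, with C3 at one end, N5 in the middle and O9 at the other end; N5 also carries a side chain ending in a methyl ester. The other is the alkene `C[C:2](C(F)(F)F)=[CH2:4]`, which joins the methylene end C4 to C2, the carbon bearing the methyl and the trifluoromethyl groups. Each path closes a five-membered ring that keeps N5 and O9 as neighbours. Two bonds form, C3-N5 drops to a single bond, and C2-C4 drops to a single bond.

Now the fork. The alkene can meet the dipole in two orientations. In one, the substituted carbon goes to oxygen: O9-C2 and C3-C4 form, as drawn in `COC(=O)C[N+:5](=[CH2:3])[O-:9].C[C:2](C(F)(F)F)=[CH2:4]>>COC(=O)C[N:5]1[CH2:3][CH2:4][C@@:2](C)(C(F)(F)F)[O:9]1`. In the other, the substituted carbon goes to carbon: C3-C2 and O9-C4 form, as drawn in `COC(=O)C[N+:5](=[CH2:3])[O-:9].C[C:2](C(F)(F)F)=[CH2:4]>>COC(=O)C[N:5]1[CH2:3][C@:2](C)(C(F)(F)F)[CH2:4][O:9]1`. Each orientation comes in an endo and an exo form, named with methyl as the reference group. That makes four paths, and the questions are open. How far have the new bonds come at each transition state? How high is each barrier? What sets the four apart?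

One word on terms: by bond order is meant the Wiberg bond order in the IAO basis, at B3LYP-D3(BJ)/def2-SVP. We begin with the substituted carbon at oxygen. On the endo path the forming bonds measure 2.13 Å for C3-C4 and 2.18 Å for O9-C2 at the transition state of the endo substituted carbon at oxygen path, and the two forming bonds have made 36% of their change in bond order on average. Its exo partner shows 2.14 Å for C3-C4 and 2.18 Å for O9-C2 at the transition state of the exo substituted carbon at oxygen path, and the two forming bonds have made 35% of their change in bond order on average. Turning to the substituted carbon at carbon, the optimised structure on the exo path has 2.22 Å for C3-C2 and 2.06 Å for O9-C4 at the transition state of the exo substituted carbon at carbon path, and the two forming bonds have made 38% of their change in bond order on average. Its endo partner comes to 2.21 Å for C3-C2 and 2.07 Å for O9-C4 at the transition state of the endo substituted carbon at carbon path, and the two forming bonds have made 38% of their change in bond order on average. Where do these structures lie along the way? The transition state is early in all four paths.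

Now the heights, and a convention for them: energies are given in electronic energy at ωB97M-V/def2-TZVP//B3LYP-D3(BJ)/def2-SVP in the gas phase and a barrier is counted from the separated molecules, unless something else is named. Setting the four side by side, in rising order of the barrier in electronic energy above the separated molecules at ωB97M-V/def2-TZVP//B3LYP-D3(BJ)/def2-SVP in the gas phase: the exo substituted carbon at oxygen path, 8.0 kcal/mol; the exo substituted carbon at carbon path, 9.8 kcal/mol, and the endo substituted carbon at oxygen path, 10.0 kcal/mol, about the same; the endo substituted carbon at carbon path, 11.6 kcal/mol. Across the series, the calculation has a range of 3.6 kcal/mol between the lowest and the highest value of the barrier in electronic energy above the separated molecules at ωB97M-V/def2-TZVP//B3LYP-D3(BJ)/def2-SVP in the gas phase in the series. Now we hold the two exo paths against each other: the barrier in electronic energy above the separated molecules at ωB97M-V/def2-TZVP//B3LYP-D3(BJ)/def2-SVP in the gas phase of the exo substituted carbon at oxygen path lies 1.8 kcal/mol below that of the exo substituted carbon at carbon path. On that comparison, the exo substituted carbon at oxygen path is favoured over the exo substituted carbon at carbon path, of the paths computed. Within the substituted carbon at oxygen, the barrier in electronic energy above the separated molecules at ωB97M-V/def2-TZVP//B3LYP-D3(BJ)/def2-SVP in the gas phase of the endo substituted carbon at oxygen path lies 2.0 kcal/mol above that of the exo substituted carbon at oxygen path.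

What sets these transition states apart? We look at how evenly the two new bonds have come along: in rising order of the synchronicity at the transition state: the exo substituted carbon at oxygen path, 0.84, and the endo substituted carbon at oxygen path, 0.85, about the same; the exo substituted carbon at carbon path, 0.96, and the endo substituted carbon at carbon path, 0.98, about the same. Which new bond has come further on the two paths with the substituted carbon at carbon? For the exo one, O9-C4 and C3-C2 are about equally far along at the transition state of the exo substituted carbon at carbon path. For the endo one, O9-C4 and C3-C2 are about equally far along at the transition state of the endo substituted carbon at carbon path.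

We finish on the board with the two ring products: in rising order of the reaction energy in electronic energy between the separate, relaxed molecules of the two sides at ωB97M-V/def2-TZVP//B3LYP-D3(BJ)/def2-SVP in the gas phase: the endo substituted carbon at oxygen path, -39.9 kcal/mol; the exo substituted carbon at oxygen path, -38.6 kcal/mol; the endo substituted carbon at carbon path, -36.8 kcal/mol, and the exo substituted carbon at carbon path, -36.8 kcal/mol, about the same. Does the reaction energy go along with the barrier here?

Among the four paths, in three of the four pairs that differ in both, the lower barrier in electronic energy above the separated molecules at ωB97M-V/def2-TZVP//B3LYP-D3(BJ)/def2-SVP in the gas phase goes with the lower reaction energy between the separate, relaxed molecules of the two sides, in the other one with the higher; in one further pair the barrier differs though the reaction energy does not.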